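`CCOC(=O)[CH2:9]/[CH:10]=[CH:5]\[CH:2]=[CH:1]/[CH:7]=[CH2:6]`

Here is the reaction as drawn, and you can start at C9, the carbon that carries the ethyl ester group: `CCOC(=O)[CH2:9]/[CH:10]=[CH:5]\[CH:2]=[CH:1]/[CH:7]=[CH2:6]>>CCOC(=O)\[CH:9]=[CH:10]/[CH:5]=[CH:2]\[CH:1]=[CH:7]/[CH3:6]`. The step drawn here, read from left to right, is a [1,7]-sigmatropic hydrogen shift.

What else sits on C9 in the reactant? Two hydrogens, one of them H9, and the alkene carbon C10, so C9 is a methylene carbon standing between the ester carbonyl carbon and a chain of alkene carbons. Walk along that chain from C10: C10 is double-bonded to C5, C5 is singly bonded to C2, C2 is double-bonded to C1, C1 is singly bonded to C7, and C7 is double-bonded to C6. So the reactant is a triene, its three double bonds alternating with single bonds in one unbroken row, and the ester group is attached at one end through C9. What sits at the other end? C6, a methylene end with two hydrogens and no substituent. The two inner double bonds, C10-C5 and C2-C1, are both drawn cis.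

Which bonds change? H9-C9 breaks and H9-C6 forms, which carries H9 from one end of the seven-carbon chain to the other. C10-C5, C2-C1 and C7-C6 each drop to a single bond, while C9-C10, C5-C2 and C1-C7 each rise to a double bond.

What is new in the product? C6 now bears three hydrogens as a methyl group, and C9 bears one hydrogen and the ester group on its new double bond to C10. All three double bonds of the product are drawn cis.

Gas phase, electronic energies, barriers from the reactant at its lowest located minimum; the geometries come from B3LYP-D3(BJ)/def2-SVP. This step's barrier is 21.0 kcal/mol at B3LYP-D3(BJ)/def2-SVP and 24.0 kcal/mol at B3LYP-D3(BJ)/def2-TZVP: it moves by +3.0 kcal/mol. The class's own record, 151 steps computed alike: a median move of +2.1 kcal/mol, eight of ten from +1.8 kcal/mol to +2.7 kcal/mol: this step lies over the upper end of that span. A next step of this class computed alike: its barrier at B3LYP-D3(BJ)/def2-SVP plus the class's median, give or take 0.6 kcal/mol, is what to expect at B3LYP-D3(BJ)/def2-TZVP: it held in eight of ten or more of these steps. This step's own sum, 23.1 kcal/mol, misses its barrier at B3LYP-D3(BJ)/def2-TZVP by 0.9 kcal/mol: more than the allowance.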